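`C1CC1/[CH:5]=[CH:2]/[O:4][CH2:7][C:1]#[CH:6]`

Take nothing on trust and start with what is drawn. A cyclopropyl ring sits on C5, which is joined by a double bond to C2. C2 carries the oxygen O4, O4 is bonded to the methylene carbon C7, and C7 stands next to C1, whose triple bond runs to the terminal carbon C6. In full, the step is `C1CC1/[CH:5]=[CH:2]/[O:4][CH2:7][C:1]#[CH:6]>>C1CC1[C@@H:5]([CH:6]=[C:1]=[CH2:7])[CH:2]=[O:4]`. As drawn, from left to right, this step is a propargyl Claisen-type [3,3]-sigmatropic rearrangement to an allene. As drawn, C5-C6 forms and O4-C7 breaks, C2-O4 rises to a double bond, C5-C2 drops to a single bond, C1-C6 drops to a double bond, and C7-C1 rises to a double bond.

From these structures alone, what would one look for? The forecaster reasoned that the six atoms C5, C2, O4, C7, C1 and C6 would form one cyclic array, so the path should run in one stage with no intermediate. The forecaster expected the oxygen lone pair and the developing carbonyl at C2 to polarize and lengthen O4-C7. It expected the cyclopropyl ring on C5 to discourage early tightening of the C5-C6 contact. It concluded that O4-C7 would change before C5-C6. The forecaster judged the step strongly exothermic, so the transition state should not sit late; it concluded that the transition state would be central. The forecaster reasoned from aliphatic rearrangements of this type to a figure for the barrier.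

Now put all of this to the calculation. What follows is electronic energy at B3LYP-D3(BJ)/def2-SVP in the gas phase wherever nothing else is named, with each barrier counted from the minimum at the reactant end of the path. By bond order is meant the Wiberg bond order in the IAO basis, by charge the IAO charge.

Is there a resting place between the two ends? The blind forecast that the path would run in one stage holds: the path runs in one stage.

Now C5 and C6, and O4 and C7: how do they stand partway along? 27% into the stretch of the path in which the bonds change, the electronic energy at B3LYP-D3(BJ)/def2-SVP in the gas phase stands at 22.1 kcal/mol above the minimum at the reactant end of the path; C5-C6 is 2.34 Å long (bond order 0.17), O4-C7 is 1.63 Å long (0.73).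

Where does the transition state stand on this stretch? The transition state comes at 40% of the stretch of the path in which the bonds change. As for its place on the path, the blind forecast that the transition state would be central does not hold: the two forming and breaking bonds have made 39% of their change in bond order at the transition state, on average: by that measure (under 40% early, over 60% late) it is early; where it lies on the way, in per cent of the stretch, is another measure.

How high is that saddle point? The calculation finds a barrier of 29.6 kcal/mol in electronic energy above the minimum at the reactant end of the path at ωB97M-V/def2-TZVP//B3LYP-D3(BJ)/def2-SVP in the gas phase. Beside it stands a barrier of 25.2 kcal/mol in electronic energy above the minimum at the reactant end of the path at B3LYP-D3(BJ)/def2-SVP in the gas phase. The blind forecast of 29.0 kcal/mol for the barrier in electronic energy above the minimum at the reactant end of the path at B3LYP-D3(BJ)/def2-SVP in the gas phase lies 3.8 kcal/mol over the calculated value.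

Do C5-C6 and O4-C7 change one after the other? The blind forecast that O4-C7 would change before C5-C6 along the path has the numbers leaning its way: they put O4-C7 ahead, though not by enough on every measure for a firm call.

And on the other side of the saddle point, what do C5-C6 and O4-C7 look like? 50% into the stretch of the path in which the bonds change, the electronic energy at B3LYP-D3(BJ)/def2-SVP in the gas phase stands at 23.5 kcal/mol above the minimum at the reactant end of the path; C5-C6 is 2.11 Å long (bond order 0.45), O4-C7 is 1.93 Å long (0.36). The point at 50% of that stretch is not the path's end: its energy stands 47.0 kcal/mol above the minimum at the product end of the path. The step carries a reaction energy in electronic energy between the minima at the two ends of the path at B3LYP-D3(BJ)/def2-SVP in the gas phase that comes to -23.5 kcal/mol.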